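Which bonds have to be made and broken, and between which labelled atoms, to get from one side to the other of `Brc1ccc([C@@H:5]2[CH:9]=[CH:1][O:2]2)cc1>>Brc1ccc(/[CH:5]=[CH:9]\[CH:1]=[O:2])cc1`?

As drawn, from left to right, this step is a four-electron ring opening of a 2H-oxete.

The one bond that breaks is O2-C5. No pair of atoms that stands apart in the reactant becomes bonded; what is made are double bonds between atoms already joined. O2-C1 rises to a double bond and C9-C5 rises to a double bond, while C1-C9 drops to a single bond. The reactant is a four-membered ring of O2, C1, C9 and C5, one oxygen and three carbons, with O2 linking C1 and C5. C1 and C9 each bear one hydrogen. C5 is the saturated carbon of the ring and a stereocentre: it carries one hydrogen and a para-bromophenyl group. The product is an open-chain unsaturated aldehyde, with C1 as the aldehyde carbon and O2 as its oxygen. Its chain runs from the aryl group through C5 and C9 to C1, and the aryl group and C1 stand cis across C9-C5 as drawn.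

Every barrier here is an electronic energy at B3LYP-D3(BJ)/def2-SVP; nothing was optimised in a solvent model: the gas-phase geometries are kept, and the energy in such a model is computed on them as they are; every barrier is taken from the reactant at its lowest located minimum. This step has a barrier of 22.0 kcal/mol in a conductor-like polarizable continuum model of acetonitrile and one of 22.5 kcal/mol in the SMD (solvation model based on density) continuum model of acetonitrile, and the shift is +0.5 kcal/mol. Across the 318 steps counted in this class, the median shift of the barrier is +0.3 kcal/mol; eight of ten lie between +0.1 kcal/mol and +0.5 kcal/mol; this step belongs to those counted and lies at the upper edge of that span. With a further step of the class in view, the barrier in the SMD model of acetonitrile is estimated as the one in the conductor-like model of acetonitrile plus 0.3 kcal/mol; that estimate has a margin of 0.2 kcal/mol, the span's greatest distance from the median; what the margin covers is the shift's spread among the counted steps, not a model's error; at 0.2 kcal/mol the margin is over half of the median's 0.3 kcal/mol: the rule says which way the barrier shifts rather than how far. For the step at hand, 22.0 kcal/mol plus 0.3 kcal/mol gives 22.3 kcal/mol; computed in the SMD model of acetonitrile, the barrier is 22.5 kcal/mol, so that 0.2 kcal/mol lies between the two, inside the margin; without the 0.3 kcal/mol of the rule the gap is 0.5 kcal/mol.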